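`C[C:7](=[CH2:2])[C:4](C)=[O:9].C1C[CH:5]=[CH:6]O1`

Methyl groups sit on C7 and on C4 of the ketone, a ring oxygen sits on C6 of the five-membered partner, and a ring methylene sits on C5, in the reaction `C[C:7](=[CH2:2])[C:4](C)=[O:9].C1C[CH:5]=[CH:6]O1>>C[C:7]1=[C:4](C)[O:9][C@H:6]2OCC[C@H:5]2[CH2:2]1`. The step drawn here, read from left to right, is a hetero-Diels-Alder reaction of a heterodiene with an alkene. The heterodiene is `[CH2:2]=[C:7](C)[C:4](C)=[O:9]`. Its four-atom chain runs from the terminal methylene carbon C2 through C7 and the carbonyl carbon C4 to the carbonyl oxygen O9, with a double bond between C2 and C7, a single bond between C7 and C4, and a double bond between C4 and O9. The alkene is `[CH:5]1=[CH:6]OCC1`, a ring of five atoms that holds one oxygen, with its double bond between C5 and C6. C5 and C6 each carry one hydrogen, and C2 carries two. The methylene end of the heterodiene meets C5 and its oxygen end meets C6: C2-C5 forms and O9-C6 forms, so two bonds form. Within the heterodiene, C7-C4 rises to a double bond, and C2-C7 and C4-O9 each drop to a single bond. In the alkene, C5-C6 drops to a single bond. At the saddle point the reacting atoms form a ring of six atoms, and the shape is exo. The product `C[C:7]1=[C:4](C)[O:9][C@H:6]2OCC[C@H:5]2[CH2:2]1` holds a new six-membered ring with one oxygen, fused to the five-membered ring along C5-C6. C6 now bears two oxygens and a hydrogen, C5 bears a hydrogen and the methylene carbon C2, and C7 and C4 each keep a methyl group on the new double bond. Electronic energies in the gas phase, barriers from the separated molecules; both levels on geometries from B3LYP-D3(BJ)/def2-SVP. The barrier of this step: 22.4 kcal/mol at B3LYP/def2-SVP; 15.3 kcal/mol at B3LYP-D3(BJ)/def2-SVP; the move, -7.1 kcal/mol. The class's own record, 153 steps computed alike: a median move of -7.4 kcal/mol, eight of ten from -8.5 kcal/mol to -6.5 kcal/mol: this step lies inside that span. A next step of this class computed alike: its barrier at B3LYP/def2-SVP plus the class's median, give or take 1.1 kcal/mol, is what to expect at B3LYP-D3(BJ)/def2-SVP: it held in eight of ten or more of these steps. This step's own sum, 15.0 kcal/mol, misses its barrier at B3LYP-D3(BJ)/def2-SVP by 0.3 kcal/mol: within the allowance; with nothing added the two barriers lie 7.1 kcal/mol apart; this step is itself among the 153 steps counted.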